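Which bonds have to be made and which broken, label by label, in `Fc1ccc([C:9]#[N+:8][O-:1])cc1.C1CC1[C:4]#[CH:3]>>Fc1ccc(-[c:9]2[n:8][o:1][c:4](C3CC3)[cH:3]2)cc1`? The step drawn here, read from left to right, is a 1,3-dipolar cycloaddition of a nitrile oxide to an alkyne. C9-C3 and O1-C4 are the two bonds to make. Nothing is broken outright: C9-N8 and C3-C4 are each drawn as triple bonds on the left and as double bonds in the product, with the ring written in localised form.

The nitrile oxide is `[O-:1][N+:8]#[C:9]c1ccc(F)cc1`. Its C9 carries a benzene ring with a fluorine para to that carbon, and it is triple-bonded to N8. N8 bears a formal plus charge, and O1, singly bonded to N8, bears a formal minus charge. The alkyne is `[CH:3]#[C:4]C1CC1`. Its C3 is the terminal carbon, with one hydrogen, and its C4 is the inner carbon, which carries a cyclopropyl ring.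

In the product `Fc1ccc(-[c:9]2[cH:3][c:4](C3CC3)[o:1][n:8]2)cc1`, the atoms O1, N8, C9, C3 and C4 make up a five-membered ring, and the formal charges on N8 and O1 are gone. The way the two molecules join puts the oxygen on the carbon with the cyclopropyl ring and puts the aryl-bearing carbon on the carbon with the hydrogen. The fluorophenyl group stands on C9 and the cyclopropyl ring on C4, with C3 and its hydrogen between them.

No structure was relaxed in a solvent model: each such model acts on the gas-phase geometries as they are; the barriers told here are electronic energies, all at B3LYP-D3(BJ)/def2-SVP; a barrier is counted from the separated molecules. For this step a barrier of 10.6 kcal/mol in the gas phase stands beside one of 12.3 kcal/mol in a conductor-like polarizable continuum model of acetonitrile, a shift of +1.7 kcal/mol with the change of medium. Taking the 285 counted steps of the class together, the barrier shifts by a median of +2.0 kcal/mol, in eight of ten steps by +1.1 kcal/mol to +2.9 kcal/mol; this step is one of the counted; it lies within that span. Should a further step of the class come up, add 2.0 kcal/mol to its barrier in the gas phase to estimate the one in the conductor-like model of acetonitrile; the margin on that is 0.9 kcal/mol, the span's greatest distance from the median; no error of a continuum model is in that margin, only the spread of the shift. For the step at hand, 10.6 kcal/mol plus 2.0 kcal/mol gives 12.6 kcal/mol; in the conductor-like model of acetonitrile the calculation finds 12.3 kcal/mol; the gap, 0.3 kcal/mol, lies inside the margin; with nothing added the gap would be 1.7 kcal/mol.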